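In `CC=[C:3]=[O:9]`, methylketene, the central carbon C3 is doubly bonded to O9 on one side and, on the other, to a carbon that carries one methyl group and one hydrogen. In `CC(C)[C:5](C)=[C:2]=O`, isopropylmethylketene, the substituted carbon C5 holds a methyl group and an isopropyl group, and it is doubly bonded to the central carbon C2. C2 is in turn doubly bonded to an oxygen that forms no new bond. The isopropyl group is attached through its own central carbon, which bears two methyl groups and one hydrogen. C5 carries no hydrogen. In the reaction, C5-C3 forms and C2-O9 forms, joining the two molecules at two places, while C5-C2 drops to a single bond and C3-O9 drops to a single bond. No atom is lost from either molecule. The product is `C/C=[C:3]1\[O:9][C:2](=O)[C@@:5]1(C)C(C)C`. It contains a four-membered ring of three carbons and one oxygen. Going round this ring, C3 is bonded to O9, O9 to C2, C2 to C5, and C5 back to C3. Each molecule contributes two ring atoms: C3 and O9 come from methylketene, C5 and C2 from isopropylmethylketene. C2 keeps its other oxygen as a carbonyl group, and with O9 beside it the ring is a cyclic ester. C3 keeps its double bond to the neighbouring carbon, which now stands outside the ring; with its methyl group and its hydrogen, that carbon completes an ethylidene group. C5 is now a ring carbon with four carbon neighbours: C3, C2, the methyl group and the isopropyl group. It is a stereocentre, drawn with one defined configuration, and the double bond at C3 is also drawn with a defined geometry. A card of this reaction's class is counted over 30 reactions that we have computed ourselves, each with a path that joins its two ends; each is, as drawn, a [2+2] cycloaddition of two ketenes to a 4-alkylidene beta-lactone (the diketene type); all of them pair ketene or a monosubstituted ketene with a disubstituted ketene, and have 11 to 14 non-hydrogen atoms in all. Energies are electronic energies at ωB97M-V/def2-TZVP//B3LYP-D3(BJ)/def2-SVP in the gas phase; a barrier counts from the separated molecules. On the card the middle eight tenths of the barriers run from 10.9 kcal/mol to 21.1 kcal/mol, around a median of 16.6 kcal/mol. How far such an estimate carries, the members show: left out in turn and given the median of the others, they are missed by 3.7 kcal/mol on the mean; for 33% of them the estimate lies within two kcal/mol. Made without this reaction, the estimate is 16.6 kcal/mol. Calculated, the barrier is 16.8 kcal/mol. Against the card's middle eight tenths this barrier lies inside the span. The estimate missed by 0.2 kcal/mol, too low; that is smaller than the card's mean error of 3.7 kcal/mol. At the saddle point, C5-C3 measures 1.65 Å to 2.11 Å in eight of ten of the card's reactions, 1.91 Å by the card's estimate and 1.74 Å in the calculation; C2-O9 measures 2.09 Å to 2.48 Å in eight of ten of the card's reactions, 2.35 Å by the card's estimate and 2.41 Å in the calculation. The saddle point is early, judged by how far the bond changes have come.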